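`COC(OC)[C:9]1=[C:2](Cl)[CH2:3][S:1](=O)(=O)[CH2:6]1`

What becomes of the bonds C3-S1 and C6-S1 in `COC(OC)[C:9]1=[C:2](Cl)[CH2:3][S:1](=O)(=O)[CH2:6]1>>COC(OC)[C:9]([C:2](Cl)=[CH2:3])=[CH2:6].O=[S:1]=O`?

As drawn, from left to right, this step is a cheletropic loss of sulfur dioxide from a 3-sulfolene to a diene.

C3-S1 and C6-S1 both break. No bond forms between atoms that stand unbonded in the reactant.

What is the molecule on the left? It is `COC(OC)C1=C(Cl)CS(=O)(=O)C1`, a five-membered ring of four carbons and one sulfur.

What sits at the reacting atoms? S1 bears two doubly bonded oxygens and has C3 and C6 as its two carbon neighbours. C3 and C6 are methylene carbons. The ring double bond joins C9 and C2. C2 carries a chlorine, and C9 carries a dimethoxymethyl group.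

What stands on the right? There are two separate molecules. S1 and its two oxygens make up sulfur dioxide, `O=S=O`, whose sulfur holds oxygen alone. The carbons of the ring make up the diene `[CH2:3]=[C:2](Cl)[C:9](=[CH2:6])C(OC)OC`, an open chain whose four main carbons run in the order C3, C2, C9, C6.

Which bonds of that chain differ from the ring as drawn? C3-C2 rises to a double bond, C9-C6 rises to a double bond, and C2-C9 drops to a single bond. C3 and C6 are the methylene ends of the diene.

Only the level of the energy changes: the geometries are those of B3LYP-D3(BJ)/def2-SVP; the comparison is of electronic energies in the gas phase; a reaction energy is the difference between the separate, relaxed molecules of the two sides. This step's reaction energy reads 3.5 kcal/mol at B3LYP/def2-SVP and 10.8 kcal/mol at B3LYP-D3(BJ)/def2-SVP, a shift of +7.3 kcal/mol. For this class (493 counted steps), the shift has a median of +7.6 kcal/mol, eight of ten from +6.3 kcal/mol to +10.1 kcal/mol; among those counted, this step lies inside that span. On a further step of the class, its reaction energy at B3LYP/def2-SVP plus 7.6 kcal/mol stands for the one at B3LYP-D3(BJ)/def2-SVP, usually to within 2.5 kcal/mol (how far the span above reaches from its median); what the margin covers is the shift's spread among the counted steps, not the error of either level. This step by the rule: 3.5 kcal/mol plus 7.6 kcal/mol comes to 11.1 kcal/mol, where B3LYP-D3(BJ)/def2-SVP gives 10.8 kcal/mol; 0.3 kcal/mol apart, inside the margin.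

How often such an estimate holds was counted on some computed cases of the class; for further cases it may hold less often.

B3LYP-D3(BJ)/def2-SVP puts this step's reaction energy too low: on the same geometries ωB97M-V/def2-TZVP gives +19.3 kcal/mol.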